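`COc1ccc(N2[CH2:6][CH:4]=[CH:7][CH2:1]2)cc1`

The reactant holds a five-membered ring with one nitrogen atom. That nitrogen carries a para-methoxyphenyl group and is bonded to both C1 and C6. C1 bears H1, C6 bears H6, and each of these two methylene carbons is joined to one end of the double bond C4-C7. The reaction as drawn is `COc1ccc(N2[CH2:6][CH:4]=[CH:7][CH2:1]2)cc1>>COc1ccc(-n2[cH:6][cH:4][cH:7][cH:1]2)cc1.[H][H]`. The step drawn here, read from left to right, is a loss of dihydrogen from a five-membered ring (a 1,4-elimination across the ring). H6-H1 forms, while H6-C6 and C1-H1 break. C6-C4 and C7-C1 each rise to a double bond, and C4-C7 drops to a single bond.

The forecaster reasoned that a new bond between H1 and H6 must be built from two carbon-hydrogen bonds in one compact array, and that this should cost a lot of energy. The forecaster argued that C1 and C6 were related by the mirror symmetry of the ring, with the aryl group acting on both alike. Neither carbon-hydrogen bond should lead, and the two should stretch in concert. The forecaster concluded that the path would run in one stage, with a single saddle point and no intermediate. The cost of losing dihydrogen should be largely repaid by the ring formed, so the transition state should be central and sit close to neither end.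

The level is B3LYP-D3(BJ)/def2-SVP in the gas phase and the energies are given in electronic energy, unless something else is named; a barrier is counted from the minimum at the reactant end of the path. Charges are IAO charges and bond orders are Wiberg bond orders in the IAO basis. For H1, H6 and the carbons that hold them, the calculation finds that at 26% of the stretch of the path in which the bonds change the electronic energy at B3LYP-D3(BJ)/def2-SVP in the gas phase is 49.2 kcal/mol above the minimum at the reactant end of the path, with H6-H1 at 1.28 Å (bond order 0.23), H6-C6 at 1.39 Å (0.64), C1-H1 at 1.41 Å (0.63).

Where on the path does the transition state lie? The transition state comes at 36% of the stretch of the path in which the bonds change. The blind forecast that the transition state would be central holds: the three forming and breaking bonds have made 45% of their change in bond order at the transition state, on average: by that measure (under 40% early, over 60% late) it is central; where it lies on the way, in per cent of the stretch, is another measure.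

Do C1-H1 and H6-C6 move in concert or one after the other? The blind forecast that the two bonds would change together along the path holds: along the path C1-H1 and H6-C6 change together. Along the path C1-H1 and H6-H1 change together. Now the shape of the path. The blind forecast that the path would run in one stage holds: along the path the bonds change in one stage.

How high is the saddle point? The calculation gives a barrier of 53.2 kcal/mol in electronic energy above the minimum at the reactant end of the path at ωB97M-V/def2-TZVP//B3LYP-D3(BJ)/def2-SVP in the gas phase. The path itself has a barrier of 52.4 kcal/mol in electronic energy above the minimum at the reactant end of the path at B3LYP-D3(BJ)/def2-SVP in the gas phase. The blind forecast of 42.0 kcal/mol for the barrier in electronic energy above the minimum at the reactant end of the path at B3LYP-D3(BJ)/def2-SVP in the gas phase came out 10.4 kcal/mol too low.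

Then H6-H1 is again the bond to look at, with the two carbons that held its atoms: at 100% of the stretch of the path in which the bonds change the electronic energy at B3LYP-D3(BJ)/def2-SVP in the gas phase is 19.8 kcal/mol above the minimum at the reactant end of the path, with H6-H1 at 0.77 Å (bond order 0.93), H6-C6 at 2.13 Å (0.04), C1-H1 at 2.14 Å (0.04). The point at 100% of that stretch is not the path's end: its energy stands 12.5 kcal/mol above the minimum at the product end of the path. The step has a reaction energy in electronic energy between the minima at the two ends of the path at B3LYP-D3(BJ)/def2-SVP in the gas phase that comes to 7.3 kcal/mol.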